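As drawn, the diazo compound `CC(=O)[CH:9]=[N+:1]=[N-:3]` carries an acetyl group on C9, the carbon that bears the chain N1 and N3. The alkene `CC(=O)[C:7](C)=[CH2:2]` has an unsubstituted methylene end, C2, while C7 bears both a methyl group and an acetyl group. In going to `CC(=O)[C@@H:9]1[N:1]=[N:3][C@:7](C)(C(C)=O)[CH2:2]1`, C9-C2 forms and N3-C7 forms, and C2-C7 and C9-N1 drop to single bonds. The reacting atoms make up a ring of five at the transition state.

The forecaster reasoned that the acetyl group on C9 would draw density away from that carbon and make the diazo partner a weaker nucleophile. It reasoned that C7, with no hydrogen left on it, would be a hard place for N3 to bond to, and that the methyl group would blunt the electrophilic character of the alkene. A barrier above that of an unhindered acceptor alkene was therefore expected. For the reaction energy the forecaster argued that trading two pi bonds for two sigma bonds should release much energy. It thought that the loss of the conjugation between the diazo unit and its acetyl group, and a quaternary centre next to nitrogen, would temper that release.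

A convention is needed ahead of any energy: the level is ωB97M-V/def2-TZVP//B3LYP-D3(BJ)/def2-SVP in the gas phase and the energies are given in electronic energy, unless something else is named; a barrier is counted from the separated molecules. For the saddle point the calculation finds a barrier of 13.3 kcal/mol in electronic energy above the separated molecules at ωB97M-V/def2-TZVP//B3LYP-D3(BJ)/def2-SVP in the gas phase. The blind forecast of 21.0 kcal/mol for the barrier in electronic energy above the separated molecules at ωB97M-V/def2-TZVP//B3LYP-D3(BJ)/def2-SVP in the gas phase lies 7.7 kcal/mol over the calculated value. The ring closure comes with a reaction energy of -31.2 kcal/mol in electronic energy between the separate, relaxed molecules of the two sides at ωB97M-V/def2-TZVP//B3LYP-D3(BJ)/def2-SVP in the gas phase. On the energy of the cycloadduct, the blind forecast of -27.0 kcal/mol for the reaction energy in electronic energy between the separate, relaxed molecules of the two sides at ωB97M-V/def2-TZVP//B3LYP-D3(BJ)/def2-SVP in the gas phase lies 4.2 kcal/mol over the calculated value.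

The same saddle point can also be referred to another zero, the complex that the two partners form, and this yields a barrier of 17.5 kcal/mol in electronic energy above the complex of the two partners at ωB97M-V/def2-TZVP//B3LYP-D3(BJ)/def2-SVP in the gas phase. At the level of the geometry itself, counted from the complex of the two partners the barrier in electronic energy at B3LYP-D3(BJ)/def2-SVP in the gas phase is 6.8 kcal/mol higher than counted from the separated molecules. The depth of the complex is no sharp number here: in a double-zeta basis close partners borrow each other's basis functions, and that lowers both the complex and the transition state by a few kcal/mol against the separated molecules.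

The remaining variable is the level applied to fixed geometries: with the saddle point and the minima on both sides kept as optimised at B3LYP-D3(BJ)/def2-SVP, the barrier in electronic energy above the separated molecules in the gas phase comes to 8.4 kcal/mol at B3LYP-D3(BJ)/def2-SVP, 12.5 kcal/mol at B3LYP-D3(BJ)/def2-TZVP, 7.5 kcal/mol at PBE0-D3(BJ)/def2-SVP, 12.6 kcal/mol at ωB97X-D/6-311+G(d,p) and 13.3 kcal/mol at ωB97M-V/def2-TZVP. Against the geometry's own level, going from B3LYP-D3(BJ)/def2-SVP to B3LYP-D3(BJ)/def2-TZVP//B3LYP-D3(BJ)/def2-SVP, in electronic energy in the gas phase, raises the barrier, counted from the separated molecules, by 4.1 kcal/mol. With the other functional in the same basis, going from B3LYP-D3(BJ)/def2-SVP to PBE0-D3(BJ)/def2-SVP//B3LYP-D3(BJ)/def2-SVP, in electronic energy in the gas phase, moves the barrier, counted from the separated molecules, by 0.9 kcal/mol, which counts as about the same. Finally, going from B3LYP-D3(BJ)/def2-SVP to ωB97X-D/6-311+G(d,p)//B3LYP-D3(BJ)/def2-SVP, in electronic energy in the gas phase, raises the barrier, counted from the separated molecules, by 4.2 kcal/mol.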